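The question is how the step `N#CC[C:5]#[N+:4][S-:6].C/[CH:2]=[N:7]/c1ccccc1>>C[C@@H:2]1[C:5](CC#N)=[N:4][S:6][N:7]1c1ccccc1` runs along its path, from the reactant end to the product end, and which of its bonds change.

Start with the two partners as drawn. In `N#CC[C:5]#[N+:4][S-:6]` a chain of three atoms carries the reacting ends: C5 is triple-bonded to N4, N4 is bonded to S6, and the formal charges are plus on N4 and minus on S6. C5 also bears a methylene group, and this methylene group carries a cyano group. In `C/[CH:2]=[N:7]/c1ccccc1` C2 bears a methyl group and one hydrogen and is double-bonded to N7, and N7 bears a phenyl group. The chain thus has C5 and S6 as its two ends, and the imine offers C2 and N7.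

The drawn product is `C[C@@H:2]1[C:5](CC#N)=[N:4][S:6][N:7]1c1ccccc1`. It holds a five-membered ring. Its ring atoms are C2, C5, N4, S6 and N7. Two bonds form, C5-C2 and S6-N7. C2-N7 drops to a single bond, and C5-N4, drawn triple in the partner, is drawn double in the ring. In the ring, C5 is bonded to both N4 and C2, and S6 to both N4 and N7. The methylene group with its cyano group stays on C5, the methyl group on C2 and the phenyl group on N7.

The step drawn here, read from left to right, is a 1,3-dipolar cycloaddition of a nitrile sulfide to an imine. This way round is computed here as a rival to the other one; whether partners of these two kinds take it in an experiment is not said here.

Now to the path itself. Unless something else is named, an energy here is an electronic energy at B3LYP-D3(BJ)/def2-SVP in the gas phase, and a barrier is counted from the complex of the two partners. The charges are IAO charges and the bond orders are of Wiberg's kind, in the IAO basis.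

The two bonds to look at are C5-C2 and S6-N7. At 3% of the stretch of the path in which the bonds change the electronic energy at B3LYP-D3(BJ)/def2-SVP in the gas phase is 13.7 kcal/mol above the complex of the two partners, with C5-C2 at 2.55 Å (bond order 0.06), S6-N7 at 2.92 Å (0.05).

Where does the transition state lie? The transition state comes at 29% of the stretch of the path in which the bonds change. How far have the bond changes come at that transition state? Judged by how far the bond changes have come at the transition state, 31% on average (under 40% early, over 60% late), the transition state is early; the per cent of the stretch says where it lies on the way, which is another measure. How high is that transition state? The calculation gives the step a barrier of 19.3 kcal/mol in electronic energy above the complex of the two partners at B3LYP-D3(BJ)/def2-SVP in the gas phase. Beside it stands a barrier of 24.2 kcal/mol in electronic energy above the complex of the two partners at ωB97M-V/def2-TZVP//B3LYP-D3(BJ)/def2-SVP in the gas phase.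

Do C5-C2 and S6-N7 change together or one after the other? Along the path S6-N7 lags behind C5-C2. C5-C2 is half changed at 34% of the stretch of the path in which the bonds change, and S6-N7 is half changed at 53% of that stretch. Along the path the bonds change in one stage.

The atoms to look at next are S6 and N7, with C5 and C2 beside them. At 75% of the stretch of the path in which the bonds change the electronic energy at B3LYP-D3(BJ)/def2-SVP in the gas phase is 1.6 kcal/mol below the complex of the two partners, with C5-C2 at 1.55 Å (bond order 0.93), S6-N7 at 2.32 Å (0.63). At 75% of that stretch the path is not yet at its end: the energy there lies 17.9 kcal/mol above the minimum at the product end of the path. The step has a reaction energy of -19.5 kcal/mol in electronic energy between the minima at the two ends of the path at B3LYP-D3(BJ)/def2-SVP in the gas phase. On the same geometries the more reliable ωB97M-V/def2-TZVP gives this step a reaction energy of -30.9 kcal/mol.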